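`COC(=O)[C:8](C)=[N+:1]=[N-:5].COCC[C:9]#[CH:6]`

Look at what you can read from the drawing, class. C8 carries a methyl group and a methyl ester group, and it is joined to N1, which is joined to the terminal N5. On the other partner, C6 carries a hydrogen, while C9 carries a chain of two methylene units that ends in a methoxy group. Here is the step as drawn: `COC(=O)[C:8](C)=[N+:1]=[N-:5].COCC[C:9]#[CH:6]>>COCC[C:9]1=[CH:6][N:5]=[N:1][C@:8]1(C)C(=O)OC`

Which bonds must form? C8-C9 forms and N5-C6 forms, C8-N1 drops to a single bond, and C6-C9 drops from a triple to a double bond. Now count round the product: C8, C9, C6, N5 and N1, so the ring as drawn has five atoms.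

The step drawn here, read from left to right, is a 1,3-dipolar cycloaddition of a diazo compound to an alkyne.

Where were the geometries found? The saddle point and the minima on both sides were optimised at B3LYP-D3(BJ)/def2-SVP, and every other level you meet today is a single point on those geometries. At the saddle point the reacting atoms form a ring of five atoms, and the ester carbonyl group is s-trans to the reacting C8-N1 double bond. So what is open? How high is the barrier at that level, and what number does each other level give on the same structures?

One convention comes before any number: energies are given in electronic energy at B3LYP-D3(BJ)/def2-SVP in the gas phase and a barrier is counted from the separated molecules, unless something else is named. For the barrier, the calculation gives a 13.0 kcal/mol barrier at B3LYP-D3(BJ)/def2-SVP in the gas phase, in electronic energy, above the separated molecules. For the whole step, you have a reaction energy of -49.8 kcal/mol at B3LYP-D3(BJ)/def2-SVP in the gas phase, in electronic energy, between the separate, relaxed molecules of the two sides.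

Now take one functional through two basis sets. The opening level of that pair gives a 16.0 kcal/mol barrier at M06-2X/6-31G(d)//B3LYP-D3(BJ)/def2-SVP in the gas phase, in electronic energy, above the separated molecules. Its figure for the whole step is a reaction energy of -54.8 kcal/mol at M06-2X/6-31G(d)//B3LYP-D3(BJ)/def2-SVP in the gas phase, in electronic energy, between the separate, relaxed molecules of the two sides. From B3LYP-D3(BJ)/def2-SVP to M06-2X/6-31G(d)//B3LYP-D3(BJ)/def2-SVP the barrier, counted from the separated molecules, rises by 3.0 kcal/mol; both barriers are in electronic energy in the gas phase.

Keep the functional and change the basis set. What do you get? You get a 21.0 kcal/mol barrier at M06-2X/def2-TZVP//B3LYP-D3(BJ)/def2-SVP in the gas phase, in electronic energy, above the separated molecules. The whole step comes to a reaction energy of -44.7 kcal/mol at M06-2X/def2-TZVP//B3LYP-D3(BJ)/def2-SVP in the gas phase, in electronic energy, between the separate, relaxed molecules of the two sides. From B3LYP-D3(BJ)/def2-SVP to M06-2X/def2-TZVP//B3LYP-D3(BJ)/def2-SVP the barrier, counted from the separated molecules, rises by 8.0 kcal/mol; both barriers are in electronic energy in the gas phase.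

Now keep that basis set and change the functional. This level yields a 17.5 kcal/mol barrier at PBE0-D3(BJ)/def2-TZVP//B3LYP-D3(BJ)/def2-SVP in the gas phase, in electronic energy, above the separated molecules. Beside it stands a reaction energy of -50.6 kcal/mol at PBE0-D3(BJ)/def2-TZVP//B3LYP-D3(BJ)/def2-SVP in the gas phase, in electronic energy, between the separate, relaxed molecules of the two sides. From B3LYP-D3(BJ)/def2-SVP to PBE0-D3(BJ)/def2-TZVP//B3LYP-D3(BJ)/def2-SVP the barrier, counted from the separated molecules, rises by 4.5 kcal/mol; both barriers are in electronic energy in the gas phase.

One level remains, with a functional and a basis set of its own. There you find a 19.3 kcal/mol barrier at ωB97X-D/6-311+G(d,p)//B3LYP-D3(BJ)/def2-SVP in the gas phase, in electronic energy, above the separated molecules. For the whole step, it has a reaction energy of -50.7 kcal/mol at ωB97X-D/6-311+G(d,p)//B3LYP-D3(BJ)/def2-SVP in the gas phase, in electronic energy, between the separate, relaxed molecules of the two sides. From B3LYP-D3(BJ)/def2-SVP to ωB97X-D/6-311+G(d,p)//B3LYP-D3(BJ)/def2-SVP the barrier, counted from the separated molecules, rises by 6.3 kcal/mol; both barriers are in electronic energy in the gas phase.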